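What does this four-membered ring with the nitrophenyl group do when it opens, and how high is the barrier to that step?

Here is the step as drawn: `O=[N+]([O-])c1ccc([C@@H:3]2[CH2:1][CH:9]=[N:4]2)cc1>>O=[N+]([O-])c1ccc(/[CH:3]=[N:4]\[CH:9]=[CH2:1])cc1`.

The step drawn here, read from left to right, is a four-electron ring opening of a 1-azetine.

Begin with what stands on the reacting atoms. The ring has four members, C3, C1, C9 and N4, joined in that order, with N4 bonded to C3 as well. C3 is a stereocentre as drawn: it carries one hydrogen and a benzene ring, and that benzene ring has a nitro group at the para position. C3 is the one reacting atom with a substituent other than hydrogen. C1 is a methylene carbon. C9 carries one hydrogen and is double-bonded to N4, and N4 carries no hydrogen. The nitrogen of the nitro group is a different atom from N4: it has a formal plus charge, one of its oxygens has a formal minus charge, and none of the atoms of that group belongs to the reacting set.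

Now the bonds. C1-C3 breaks, and it is the one bond lost, which leaves the four-membered ring open. C1-C9 rises to a double bond. N4-C3 rises to a double bond. C9-N4 drops to a single bond. No bond forms between atoms that were unconnected in the ring.

The product is an open chain. C1 now ends it as a terminal methylene, C9 still bears one hydrogen and forms a vinyl group on N4, and C3 holds its hydrogen and its nitrophenyl group as a stereocentre no longer. The drawing sets the nitrophenyl group and the vinyl group on the same side of the carbon-nitrogen double bond.

Both barriers count from the reactant at its lowest located minimum, at B3LYP-D3(BJ)/def2-SVP, with geometries and harmonic frequencies of that level, as an ideal gas at 298.15 K and 1 atm; in this class one molecule passes through the saddle point.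

From electronic to Gibbs free energy a barrier adds three changes: zero-point energy, thermal enthalpy, and entropy times minus the temperature.

In electronic energy 34.1 kcal/mol, in free energy 32.7 kcal/mol: this reaction's correction comes to -1.4 kcal/mol.

329 reactions of the class are counted: their median correction is -1.6 kcal/mol, and four of five run from -2.4 kcal/mol to -1.1 kcal/mol; here it lies inside that range.

Taking 1.6 kcal/mol off the electronic barrier of each of these reactions gave the one in free energy to within 0.8 kcal/mol in at least four cases in five: the margin to keep.

Here: 32.5 kcal/mol with the median correction, 32.7 kcal/mol by the calculation: 0.2 kcal/mol apart, inside the margin.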